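Which groups sit on or next to the reacting atoms of the step `C[C:1](=O)[NH:5]/[C:7](C)=[CH:4]/O>>[H]/[N:5]=[C:7](/C)[CH:4](O)[C:1](C)=O`? C1 is the carbonyl carbon of an acetyl group: it bears a methyl group and a doubly bound oxygen, and its third bond runs to N5. N5 carries one hydrogen and links that acetyl group to C7, so the reactant holds an amide. C7 bears a methyl group and is doubly bound to C4. C4 bears one hydrogen and a hydroxyl group, so the reactant also holds an enol, with the amide nitrogen on the alkene carbon that does not carry the hydroxyl group.

Its class: steps of two public data sets, computed anew, in which bonds between the same elements form, break and change their order in the same pattern.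

Which bonds change between the labelled atoms? One bond forms and one breaks. C1-C4 forms, and N5-C1 breaks. N5-C7 rises to a double bond, and C7-C4 drops to a single bond.

What stays in place? The acetyl group stays whole, with its methyl group and its oxygen on C1. The methyl group stays on C7, the hydroxyl group stays on C4, and no hydrogen changes its atom.

What shape do the reacting atoms take on the way? At the saddle point, C1, N5, C7 and C4 form a ring of four atoms.

What is new in the product? It is an imine with a ketone on the neighbouring carbon. C4 now bears the acetyl group beside its hydrogen and its hydroxyl group, and N5 now bears one hydrogen as its sole substituent.

Electronic energies in the gas phase, barriers from the minimum at the reactant end of the path; both levels on geometries from B3LYP-D3(BJ)/def2-SVP.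

The barrier of this step: 70.5 kcal/mol at M06-2X/def2-TZVP; 70.5 kcal/mol at ωB97M-V/def2-TZVP; the move, 0.0 kcal/mol.

Eight of ten of the 196 steps of its class computed alike show a move between -2.2 kcal/mol and 0.0 kcal/mol, with a median of -1.6 kcal/mol: this step lies at the upper edge of that span.

For a next step of this class computed alike: add the class's median to the barrier at M06-2X/def2-TZVP and allow for 1.6 kcal/mol: in eight of ten or more of these steps the sum lay that near the barrier at ωB97M-V/def2-TZVP.

For this step too the sum came within the allowance: 68.9 kcal/mol, 1.6 kcal/mol from its barrier at ωB97M-V/def2-TZVP; with nothing added the two barriers lie 0.0 kcal/mol apart; this step is one of the 196 steps counted.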